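`COC(=O)[C:6]1=[C:5](c2ccccc2)[CH2:8][O:4][C:7](=O)[CH2:2]1`

What does the group on C6 do to the barrier for losing carbon dioxide from a six-membered lactone, and which other computed quantity changes along with that barrier?

All four members share one skeleton, drawn for the methoxycarbonyl member as `COC(=O)[C:6]1=[C:5](c2ccccc2)[CH2:8][O:4][C:7](=O)[CH2:2]1`: a ring of six atoms that runs C7, C2, C6, C5, C8, O4 and back to C7. C7 is the lactone carbonyl carbon and O4 the ring oxygen. C2 and C8 are methylene carbons, C5 and C6 share the ring double bond, and C5 bears a phenyl group in every member. Two bonds break, C2-C7 and C8-O4. C7 and O4 leave as carbon dioxide, and the remaining four ring atoms become a diene, `[CH2:2]=[C:6]([C:5](=[CH2:8])c1ccccc1)C(=O)OC` in this member. C2-C6 rises to a double bond, C5-C8 rises to a double bond, O4-C7 rises to a double bond, and C6-C5 drops to a single bond. The labelled reaction reads `COC(=O)[C:6]1=[C:5](c2ccccc2)[CH2:8][O:4][C:7](=O)[CH2:2]1>>COC(=O)[C:6]([C:5](c1ccccc1)=[CH2:8])=[CH2:2].O=[C:7]=[O:4]`.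

What differs is the one group on C6, an atom bonded directly to C2 and to C5. Sorted by the atom that touches C6, the members fall into three sets. The methoxycarbonyl group and the formyl group of `O=C[C:6]1=[C:5](c2ccccc2)[CH2:8][O:4][C:7](=O)[CH2:2]1` attach through a carbonyl carbon. The oxazol-2-yl group of `O=[C:7]1[CH2:2][C:6](c2ncco2)=[C:5](c2ccccc2)[CH2:8][O:4]1` attaches through the ring carbon between its nitrogen and its oxygen. In `O=[C:7]1[CH2:2][C:6](Cl)=[C:5](c2ccccc2)[CH2:8][O:4]1`, a chlorine atom is bonded to C6 itself.

How high is the barrier? Barriers are counted from the reactant at its lowest located minimum; unless something else is named they are given in electronic energy, in the gas phase, at ωB97M-V/def2-TZVP//B3LYP-D3(BJ)/def2-SVP. In rising order of the barrier in electronic energy above the reactant at its lowest located minimum at ωB97M-V/def2-TZVP//B3LYP-D3(BJ)/def2-SVP in the gas phase: the chloro member, 45.6 kcal/mol; the oxazol-2-yl member, 48.6 kcal/mol, and the methoxycarbonyl member, 49.4 kcal/mol, about the same; the formyl member, 51.8 kcal/mol. The series spans a range of 6.2 kcal/mol between the lowest and the highest value of the barrier in electronic energy above the reactant at its lowest located minimum at ωB97M-V/def2-TZVP//B3LYP-D3(BJ)/def2-SVP in the gas phase in the series. The energies from the geometry step span a range of 5.7 kcal/mol between the lowest and the highest value of the barrier in electronic energy above the reactant at its lowest located minimum at B3LYP-D3(BJ)/def2-SVP in the gas phase in the series.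

Does the reaction energy change from member to member along with the barrier? In rising order of the reaction energy in electronic energy between the separate, relaxed molecules of the two sides at ωB97M-V/def2-TZVP//B3LYP-D3(BJ)/def2-SVP in the gas phase: the chloro member, 2.2 kcal/mol, and the methoxycarbonyl member, 2.2 kcal/mol, and the oxazol-2-yl member, 2.9 kcal/mol, about the same; the formyl member, 4.6 kcal/mol.

Next comes the geometry at the saddle point, beginning with the bond from the ring oxygen to the methylene carbon. In rising order of the length of C8-O4 at the transition state: the methoxycarbonyl member, 2.17 Å, and the formyl member, 2.19 Å, and the chloro member, 2.20 Å, about the same; the oxazol-2-yl member, 2.24 Å. For the other breaking bond, C2-C7, the optimised structures give C2-C7 at 1.77 Å at the transition state of the chloro member and C2-C7 at 1.74 Å at the transition state of the oxazol-2-yl member. The two groups attached through a carbonyl carbon give C2-C7 at 1.79 Å at the transition state of the methoxycarbonyl member and C2-C7 at 1.79 Å at the transition state of the formyl member.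

Charges are IAO charges and bond orders are Wiberg bond orders in the IAO basis, at B3LYP-D3(BJ)/def2-SVP. Which of the two breaking bonds has come further? C8-O4 is further along than C2-C7 at the transition state of the formyl member, and at the transition state of the oxazol-2-yl member, C2-C7 is less advanced than C8-O4. C8-O4 is further along than C2-C7 at the transition state of the methoxycarbonyl member, and at the transition state of the chloro member, C8-O4 is further along than C2-C7.

What charge does C2 carry, the methylene carbon next to the varied group? In rising order of the charge on C2 at the transition state: the chloro member, -0.33 e; the formyl member, -0.30 e, and the methoxycarbonyl member, -0.30 e, and the oxazol-2-yl member, -0.30 e, about the same. The ring oxygen, which parts from C8, comes out with a charge of -0.41 e on O4 at the transition state of the formyl member and a charge of -0.42 e on O4 at the transition state of the methoxycarbonyl member. The remaining two members have a charge of -0.44 e on O4 at the transition state of the chloro member and a charge of -0.44 e on O4 at the transition state of the oxazol-2-yl member.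

Where on the path does the saddle point lie? The transition state is central in all four members.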